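Here is the problem as it is set. Take the reaction `C[N:3]=[O:8].C=C[NH2:1]>>C=C[NH:1][N:3](C)[OH:8]`, in which `C[N:3]=[O:8]` and `C=C[NH2:1]` give the single product `C=C[NH:1][N:3](C)[OH:8]`. How high is the barrier, and how long are N3-N1, O8-H1 and N1-H1 at the transition state? The convention for the answer: unless something else is named, an energy here is an electronic energy at B3LYP-D3/TZVP in the gas phase, and a barrier is counted from the separate reactants, each as the data set optimised it on its own. The energies are the RGD1 data set's own, at B3LYP-D3/TZVP; the set assigned the saddle point to this reaction with a trained classifier and reports no path followed from it at a DFT level; bond orders and charges are ours, at B3LYP-D3(BJ)/def2-SVP on the data set's geometries.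

Now the solution, and you begin with the drawn structures. What has to change? In the reactants N1 carries H1, and N3 is joined to O8 by a double bond. In the product N1 is bonded to N3, and the former H1 sits on O8. So N3-N1 forms, O8-H1 forms, and N1-H1 breaks. N3-O8 drops to a single bond. Which atoms take part? Count them: N1, H1, O8 and N3, a ring of four atoms at the saddle point.

What would you say about the height of the barrier with no computer at hand? The forecaster reasoned that a hydrogen handed over inside so small a ring should cost a good deal of energy. It thought that the nitroso group would take up both the nitrogen lone pair and the hydrogen readily, which should bring the cost down. The forecaster argued that the vinyl group would draw the lone pair of N1 toward the carbon-carbon double bond, so that N1 should be a weaker nucleophile. It also expected a weak nitrogen-nitrogen bond to give little drive, and it thought the methyl group on N3 would damp the electrophile slightly.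

For this case the calculation gives a barrier of 42.6 kcal/mol in electronic energy at B3LYP-D3/TZVP in the gas phase (above the separate reactants, each as the data set optimised it on its own). On the height, then: the blind forecast of 33.0 kcal/mol for the barrier in electronic energy at B3LYP-D3/TZVP in the gas phase (above the separate reactants, each as the data set optimised it on its own) came out 9.6 kcal/mol too low. What of the two sides? The calculation gives a reaction energy of -6.5 kcal/mol in electronic energy at B3LYP-D3/TZVP in the gas phase (between the molecules of the two sides, each as the data set optimised it on its own). For the way back it gives a reverse barrier of 49.1 kcal/mol in electronic energy at B3LYP-D3/TZVP in the gas phase (above the product as the data set optimised it on its own).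

Next question: what does the ring look like at the saddle point? The forecaster expected the attack of nitrogen on nitrogen to be somewhat further along than the hydrogen transfer. It pictured a nitrogen-nitrogen bond only partly made, and it expected the bond from N1 to H1 to be clearly stretched.

The calculated saddle point shows N3-N1 at 1.58 Å and O8-H1 at 1.46 Å and N1-H1 at 1.15 Å at the transition state. On the new bond between the nitrogens: the forecast of 1.85 Å for N3-N1 came out 0.27 Å too long. On the bond that holds the hydrogen: the forecast of 1.28 Å for N1-H1 came out 0.13 Å too long, which counts as a hit.

How far has each bond come? You need a measure for that: the charges are IAO charges and the bond orders are of Wiberg's kind, in the IAO basis, at B3LYP-D3(BJ)/def2-SVP on the data set's geometries. On the new bond, N3-N1 has made 80% of its change in bond order at the transition state. On the two bonds to hydrogen, O8-H1 has made 33% of its change in bond order, and N1-H1 has made 36% of its change in bond order. Set side by side, at the transition state, N3-N1 is further along than O8-H1, and N1-H1 and O8-H1 are about equally far along at the transition state. And the nitroso bond itself? The calculation gives a bond order of 1.08 for N3-O8 at the transition state. Where does the charge sit in the ring? The calculation gives a charge of -0.62 e on O8 and a charge of 0.29 e on H1.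

Answer: a barrier of 42.6 kcal/mol in electronic energy at B3LYP-D3/TZVP in the gas phase (above the separate reactants, each as the data set optimised it on its own); N3-N1 at 1.58 Å and O8-H1 at 1.46 Å and N1-H1 at 1.15 Å at the transition state.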